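`CC(C)/[CH:5]=[S+:1]/[O-:4].C[C:6]#[CH:2]`

Five atoms make up the ring where the bonds change: C5, S1, O4, C2 and C6. I want the reaction in front of me, as drawn: `CC(C)/[CH:5]=[S+:1]/[O-:4].C[C:6]#[CH:2]>>CC(C)[C@@H:5]1[S:1][O:4][CH:2]=[C:6]1C`.

As drawn, from left to right, this step is a 1,3-dipolar cycloaddition of a sulfine (a thiocarbonyl oxide) to an alkyne.

I read the left side. C5 carries a hydrogen and the isopropyl group, and it is double-bonded to S1. S1 bears the formal positive charge and O4 the formal negative one. In the alkyne, C2 carries the hydrogen and C6 the methyl group. C6-C2 is the triple bond.

Now the right side. C5 is bonded to S1, S1 to O4, O4 to C2, C2 to C6, and C6 back to C5. That closes a ring of five atoms. The formal charges are gone. C5 keeps its hydrogen and its isopropyl group. C2 keeps its hydrogen, C6 its methyl group.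

So I commit to the list. Two bonds form: C5-C6 and O4-C2. C5-S1 drops to a single bond. C6-C2 drops to a double bond. The open part is the path, so I walk it from the reactant end to the product end.

I fix my terms. Barriers are counted from the complex of the two partners; unless something else is named they are given in electronic energy, in the gas phase, at B3LYP-D3(BJ)/def2-SVP. By bond order is meant the Wiberg bond order in the IAO basis, by charge the IAO charge.

C5-C6 and O4-C2 are the bonds to look at. At 25% of the stretch of the path in which the bonds change the electronic energy at B3LYP-D3(BJ)/def2-SVP in the gas phase is 18.5 kcal/mol above the complex of the two partners, with C5-C6 at 2.39 Å (bond order 0.20), O4-C2 at 2.22 Å (0.20).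

Where does the transition state lie? The transition state lies at 37% of the stretch of the path in which the bonds change. Judged by how far the bond changes have come, the transition state is early.

How high is it? The calculation gives a 20.2 kcal/mol barrier in electronic energy above the complex of the two partners at B3LYP-D3(BJ)/def2-SVP in the gas phase. Right beside it stands a 27.6 kcal/mol barrier in electronic energy above the complex of the two partners at ωB97M-V/def2-TZVP//B3LYP-D3(BJ)/def2-SVP in the gas phase.

Which of the two new bonds has come further at the transition state? C5-C6 and O4-C2 are about equally far along at the transition state.

Do C5-C6 and O4-C2 change together, or one after the other? Along the path C5-C6 and O4-C2 change together.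

At which point of the stretch does each new bond pass the middle of its change? C5-C6 reaches half of its change at 48% of the stretch of the path in which the bonds change, and O4-C2 reaches half of its change at 52% of that stretch.

I look at C5-C6 and O4-C2 again. At 49% of the stretch of the path in which the bonds change the electronic energy at B3LYP-D3(BJ)/def2-SVP in the gas phase is 17.6 kcal/mol above the complex of the two partners, with C5-C6 at 2.13 Å (bond order 0.51), O4-C2 at 1.98 Å (0.50).

The point at 49% of that stretch is not the path's end: its energy stands 75.1 kcal/mol above the minimum at the product end of the path. The step comes to a -57.5 kcal/mol reaction energy in electronic energy between the minima at the two ends of the path at B3LYP-D3(BJ)/def2-SVP in the gas phase. The def2-SVP basis is too small for the bonds of oxidised sulfur. On the same geometries the more reliable ωB97M-V/def2-TZVP gives this step a reaction energy of -47.7 kcal/mol.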